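At the reactant end of the path, before any bond has started to change, the whole step can be written in one line: `C[C:9]1=[C:1](c2cccc(F)c2)[CH2:5][C:8](=[O:7])[CH2:3]1>>C[C:9]([C:1](c1cccc(F)c1)=[CH2:5])=[CH2:3].[C-:8]#[O+:7]`. The step drawn here, read from left to right, is a cheletropic loss of carbon monoxide from a cyclic ketone to a diene.

Start with the ketone, `C[C:9]1=[C:1](c2cccc(F)c2)[CH2:5][C:8](=[O:7])[CH2:3]1`, and walk round its ring, which has five atoms. C8 is the carbonyl carbon, and O7 is the ketone oxygen on it. On one side of C8 stands C5, a methylene carbon, and on the other side stands C3, also a methylene carbon. C5 is joined to C1, C3 is joined to C9, and C1 and C9 are the two carbons of the ring double bond. The ring closes through that double bond, and each carbon of it is one methylene away from the carbonyl carbon.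

Now the groups. C1 carries a phenyl ring with a fluorine at its meta position. C9 carries a methyl group. C5 and C3 carry hydrogens and nothing else, and C8 carries only its oxygen. The two sides of the ketone are therefore different as drawn: C5 is next to the carbon with the aryl group, and C3 is next to the carbon with the methyl group.

On the right of the arrow stand two molecules: the diene `[CH2:3]=[C:9](C)[C:1](=[CH2:5])c1cccc(F)c1` and carbon monoxide, `[C-:8]#[O+:7]`. Two bonds break, C5-C8 and C3-C8, and these are the two ring bonds of the carbonyl carbon. C8 leaves with O7 as carbon monoxide, and C8-O7 rises to a triple bond. No two atoms that were apart in the ketone become bonded in this step. The four carbons left behind form an open chain, C5, C1, C9, C3 in that order. C5-C1 rises to a double bond, C9-C3 rises to a double bond, and C1-C9 drops to a single bond. The two methylene carbons are now the ends of the diene. The aryl group on C1 and the methyl group on C9 stay where they were, on the two inner carbons of the chain.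

Energies are electronic, at B3LYP-D3(BJ)/def2-SVP in the gas phase, counted from the minimum at the reactant end of the path; how far a bond has come means the share made of its change in Wiberg bond order between the path's two ends. The step has a barrier of 56.1 kcal/mol and a reaction energy of +30.6 kcal/mol. The saddle point has C5-C8 at 2.08 Å (bond order 0.43) and C3-C8 at 2.16 Å (bond order 0.39). On the mean the two breaking bonds have come 58% of their way at the saddle point; the 333 steps of its class computed alike show a median of 58%, eight of ten between 56% and 60%: this step lies inside that span. These steps split at their median reaction energy, +28.4 kcal/mol: the less uphill half has its saddle points at a median of 57%, the other half at 58%: within a point of each other: in this class the two halves do not part; this step is of the more uphill half. Three classes computed alike, in the order of their median reaction energies, each with that median and with the median of how far the bonds have come at its saddle points: a 1,3-dipolar cycloaddition of an azomethine ylide to an alkyne, 123 steps: -67.2 kcal/mol, 21%; a loss of carbon dioxide from a beta-lactone ([2+2] cycloreversion to an alkene), 142 steps: -14.7 kcal/mol, 59%; this step's class, 333 steps: +28.4 kcal/mol, 58%. In this step's class the bonds have come within 2 points of the class's median in eight of ten or more of the steps: so much to allow for on a next step of the class. With the geometries unchanged, a better level, ωB97M-V/def2-TZVP, gives this step a reaction energy of +25.5 kcal/mol. At ωB97M-V/def2-TZVP the median reaction energy for this step's class would be about +24 kcal/mol in place of +28.4 kcal/mol.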